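`C[c:1]1[n:2][n:9][n:5](-c2cccc(-c3ccc(F)cc3)c2)[n:3]1`

Look at the ring as drawn before anything else. You have a five-membered ring of C1, N2, N9, N5 and N3: one carbon and four nitrogens. A methyl group sits on C1, and N5 carries an aryl group, a phenyl ring that bears a fluorophenyl ring in turn. N2, N9 and N3 carry no substituent at all. What does the drawn step do with this ring? Here it is: `C[c:1]1[n:2][n:9][n:5](-c2cccc(-c3ccc(F)cc3)c2)[n:3]1>>C[C:1]#[N+:3][N-:5]c1cccc(-c2ccc(F)cc2)c1.[N:2]#[N:9]`.

The step drawn here, read from left to right, is a loss of dinitrogen from a 2,5-disubstituted tetrazole to a nitrile imine.

Read the two sides against each other and you see that C1-N2 and N5-N9 break. N2 and N9 leave as dinitrogen, while C1, N3 and N5 stay in one chain with the methyl group and the aryl group. In the product as drawn, C1-N3 is a triple bond, N3 bears the positive charge and N5 the negative one.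

Now think as a forecaster would, with the structures alone. The forecaster reasoned that both ring bonds would have to stretch before the triple bond of dinitrogen paid anything back. It expected a high barrier for that reason. The forecaster mistook C1-N2 for the weaker pivot of the ring, though the nitrogen-nitrogen bond N5-N9 is the weaker one. In the forecaster's view, the methyl group on C1 should ease the change at that carbon, so C1-N2 should lengthen first and N5-N9 should follow once the dinitrogen unit begins to detach. The cost of opening the ring should come up front and the payback only as the fragments separate, so the transition state should sit near the middle of the path. The forecaster expected one stage through one transition state, with no intermediate along the way.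

On to the calculation. What follows is electronic energy at B3LYP-D3(BJ)/def2-SVP in the gas phase wherever nothing else is named, with each barrier counted from the minimum at the reactant end of the path. By bond order is meant the Wiberg bond order in the IAO basis. C1-N2 and N5-N9 are the two bonds to watch. 1% into the stretch of the path in which the bonds change, the electronic energy at B3LYP-D3(BJ)/def2-SVP in the gas phase stands at 10.3 kcal/mol above the minimum at the reactant end of the path; C1-N2 is 1.37 Å long (bond order 1.28), N5-N9 is 1.43 Å long (1.17).

Where does the transition state lie? The transition state lies at 59% of the stretch of the path in which the bonds change. How high does it stand? The calculation gives a barrier of 46.6 kcal/mol in electronic energy above the minimum at the reactant end of the path at ωB97M-V/def2-TZVP//B3LYP-D3(BJ)/def2-SVP in the gas phase. Beside it stands a barrier of 39.1 kcal/mol in electronic energy above the minimum at the reactant end of the path at B3LYP-D3(BJ)/def2-SVP in the gas phase. The blind forecast of 40.0 kcal/mol for the barrier in electronic energy above the minimum at the reactant end of the path at B3LYP-D3(BJ)/def2-SVP in the gas phase came out 0.9 kcal/mol too high, which counts as a hit.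

How far have the two breaking bonds gone there? The blind forecast that the transition state would be central does not hold: the two breaking bonds have made 68% of their change in bond order at the transition state, on average: by that measure (under 40% early, over 60% late) it is late; where it lies on the way, in per cent of the stretch, is another measure.

Do C1-N2 and N5-N9 go together, or one behind the other? The blind forecast that C1-N2 would change before N5-N9 along the path does not hold: along the path C1-N2 lags behind N5-N9. N5-N9 is half changed at 32% of the stretch of the path in which the bonds change, and C1-N2 is half changed at 54% of that stretch.

And the shape of the path? The blind forecast that the path would run in one stage holds: the path runs in one stage.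

Take C1-N2 and N5-N9 once more. 74% into the stretch of the path in which the bonds change, the electronic energy at B3LYP-D3(BJ)/def2-SVP in the gas phase stands at 35.4 kcal/mol above the minimum at the reactant end of the path; C1-N2 is 2.04 Å long (bond order 0.25), N5-N9 is 2.29 Å long (0.18). The point at 74% of that stretch is not the path's end: its energy stands 17.0 kcal/mol above the minimum at the product end of the path. The whole step carries a reaction energy of 18.4 kcal/mol in electronic energy between the minima at the two ends of the path at B3LYP-D3(BJ)/def2-SVP in the gas phase.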